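A: The problem as set: `O=[CH:6][C@H:5]1C[C@H:2]1[C:7]#[N:1]>>O=[C:6]=[CH:5]C[CH:2]=[C:7]=[NH:1]`. The data set of Grambow, Pattanaik and Green gives the saddle point and the energies at ωB97X-D3/def2-TZVP: enthalpies in the gas phase, each side as the set optimised it. Ours, at B3LYP-D3(BJ)/def2-SVP on the set's geometries, are the bond orders (Wiberg, IAO basis), the IAO charges and any energy named at that level. The set checked that the motion of the imaginary mode fits the bonds that change, and it reports no path followed down from the saddle point. How high is the barrier above the reactant, and how long are N1-H6, C6-H6 and C5-C2 at the transition state?

B: Read the structures for me.

A: In the reactant a three-membered carbon ring carries a formyl group on C5 and a cyano group on C2. In the product the ring is open and H6 sits on nitrogen. C6-H6 breaks, C5-C2 breaks, and N1-H6 forms. The reacting atoms H6, C6, C5, C2, C7 and N1 close a ring of six at the saddle point.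

B: What would one expect for the height?

A: The forecaster reasoned that the formyl bond to hydrogen is strong and that the nitrile nitrogen should accept hydrogen poorly. It thought that making the two cumulated units costs energy, so the product should lie above the reactant. It expected the opening of the small ring to make the step feasible all the same.

B: And the calculation?

A: The calculation gives a 67.9 kcal/mol barrier above the reactant. On the height: the blind forecast of 47.0 kcal/mol for the barrier was 20.9 kcal/mol too low. For the balance of the two sides it gives a reaction energy that comes to 18.8 kcal/mol. The way back has a reverse barrier of 49.1 kcal/mol above the product.

B: Now the geometry. What was the thinking on the ring bond?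

A: The forecaster expected the ring bond to stretch easily and to open widely before the cumulated units could form. It reasoned that the hydrogen should be held back by its strong bond and the poor acceptor, so the formyl bond to hydrogen would be stretched to a lesser degree.

B: What does the saddle point show?

A: The calculation gives N1-H6 at 1.24 Å and C6-H6 at 1.47 Å and C5-C2 at 2.07 Å at the transition state. For reference, the reactant has C6-H6 at 1.11 Å in the reactant and C5-C2 at 1.52 Å. On the ring bond: the blind forecast of 2.05 Å for C5-C2 at the transition state was 0.02 Å too short, which counts as a hit. On the formyl bond: the forecast of 1.38 Å for C6-H6 was 0.09 Å too short, which counts as a hit.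

B: How far have the bonds come there?

A: In bond order, the three forming and breaking bonds have made 59% of their change in bond order on average, and this is a central transition state.

Answer: a barrier of 67.9 kcal/mol above the reactant at ωB97X-D3/def2-TZVP; N1-H6 at 1.24 Å and C6-H6 at 1.47 Å and C5-C2 at 2.07 Å at the transition state.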